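`[N-:9]=[N+:6]=[O:7].CCC(=O)/[CH:3]=[CH:1]/C`

I begin with the groups. C3 carries the carbonyl group of a ketone, and C1 carries a methyl group. C3 and C1 share the double bond. The other partner is a chain of N9, N6 and O7, with N6 in the middle. I write the step down: `[N-:9]=[N+:6]=[O:7].CCC(=O)/[CH:3]=[CH:1]/C>>CCC(=O)[C@@H:3]1[O:7][N:6]=[N:9][C@H:1]1C`.

The step drawn here, read from left to right, is a 1,3-dipolar cycloaddition of nitrous oxide to an alkene.

Two bonds form: O7-C3 and N9-C1. C3-C1 drops to a single bond, and O7-N6 drops to a single bond. The drawn product has a ring of five atoms. In the transition state I am dealing with, the carbonyl group of the ketone is s-cis to the reacting C3-C1 double bond.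

What should the structures promise? The forecaster judged the dipole to be a reluctant partner. The forecaster thought that disturbing its nearly triple nitrogen-nitrogen bond would cost a great deal. It expected N9 to attach to the electrophilic C1 and O7 to go to C3. It took that for matched polarity, probably mistakenly, since the nucleophilic end of nitrous oxide is usually the oxygen, and thought the supposed match should lower the barrier somewhat. The forecaster thought the methyl group on C1 would offset a part of that gain. For the reaction energy, the forecaster reasoned that two pi bonds would give way to two new sigma bonds. It expected the stabilised dipole and the weak oxygen-nitrogen single bond of the product to limit the net gain. The forecaster still expected a downhill reaction.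

I need energies now. The level is ωB97M-V/def2-TZVP//B3LYP-D3(BJ)/def2-SVP in the gas phase, the energies are given in electronic energy and a barrier is counted from the separated molecules, unless something else is named.

I start from the bare climb and write down a barrier of 29.0 kcal/mol above the separated molecules, in electronic energy at ωB97M-V/def2-TZVP//B3LYP-D3(BJ)/def2-SVP in the gas phase. The blind forecast of 29.0 kcal/mol for the barrier in electronic energy above the separated molecules at ωB97M-V/def2-TZVP//B3LYP-D3(BJ)/def2-SVP in the gas phase came out exactly right, which counts as a hit.

Now I change the kind of energy, one move at a time. Zero-point energy comes in, and I have a barrier of 30.0 kcal/mol above the separated molecules, in electronic energy with zero-point energy at ωB97M-V/def2-TZVP//B3LYP-D3(BJ)/def2-SVP in the gas phase. Enthalpy is next, with a barrier of 29.2 kcal/mol above the separated molecules, in enthalpy at ωB97M-V/def2-TZVP//B3LYP-D3(BJ)/def2-SVP in the gas phase. Going from electronic energy to enthalpy at B3LYP-D3(BJ)/def2-SVP in the gas phase moves the barrier, counted from the separated molecules, by 0.2 kcal/mol: the two values count as about the same. I move on to a barrier of 41.0 kcal/mol above the separated molecules, in free energy (harmonic, 1 atm) at ωB97M-V/def2-TZVP//B3LYP-D3(BJ)/def2-SVP in the gas phase. Going from electronic energy to free energy (harmonic, 1 atm) at B3LYP-D3(BJ)/def2-SVP in the gas phase raises the barrier, counted from the separated molecules, by 12.0 kcal/mol.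

The low modes come next. The treatment after Grimme places each vibration's entropy between that of a harmonic oscillator and that of a free rotor, closer to the rotor the softer the vibration, while zero-point energy and enthalpy stay harmonic. This treatment brings me to a barrier of 41.3 kcal/mol above the separated molecules, in free energy (low modes after Grimme, 1 atm) at ωB97M-V/def2-TZVP//B3LYP-D3(BJ)/def2-SVP in the gas phase.

The standard state is my last switch. The harmonic entropies now yield a barrier of 39.1 kcal/mol above the separated molecules, in free energy (harmonic, 1 M) at ωB97M-V/def2-TZVP//B3LYP-D3(BJ)/def2-SVP in the gas phase. The low-mode entropies yield a barrier of 39.4 kcal/mol above the separated molecules, in free energy (low modes after Grimme, 1 M) at ωB97M-V/def2-TZVP//B3LYP-D3(BJ)/def2-SVP in the gas phase.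

I go back to the bare climb and switch the method. One set of structures, the saddle point and the minima on both sides as optimised at B3LYP-D3(BJ)/def2-SVP, gives a barrier in electronic energy above the separated molecules in the gas phase of 23.8 kcal/mol at B3LYP-D3(BJ)/def2-SVP, 23.9 kcal/mol at PBE0-D3(BJ)/def2-SVP, 28.7 kcal/mol at ωB97X-D/6-311+G(d,p) and 29.0 kcal/mol at ωB97M-V/def2-TZVP. Set against B3LYP-D3(BJ)/def2-SVP, PBE0-D3(BJ)/def2-SVP//B3LYP-D3(BJ)/def2-SVP moves the barrier, counted from the separated molecules, by 0.1 kcal/mol: the two values count as about the same; both barriers are in electronic energy in the gas phase. Set against B3LYP-D3(BJ)/def2-SVP, ωB97X-D/6-311+G(d,p)//B3LYP-D3(BJ)/def2-SVP raises the barrier, counted from the separated molecules, by 4.9 kcal/mol; both barriers are in electronic energy in the gas phase.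

Where does the step lead? I note a 0.3 kcal/mol reaction energy between the minima at the two ends of the path, in electronic energy at B3LYP-D3(BJ)/def2-SVP in the gas phase. I find a -6.3 kcal/mol reaction energy between the minima at the two ends of the path, in electronic energy at ωB97M-V/def2-TZVP//B3LYP-D3(BJ)/def2-SVP in the gas phase. The step has a -10.3 kcal/mol reaction energy between the separate, relaxed molecules of the two sides, in electronic energy at ωB97M-V/def2-TZVP//B3LYP-D3(BJ)/def2-SVP in the gas phase. The blind forecast of -16.0 kcal/mol for the reaction energy in electronic energy between the separate, relaxed molecules of the two sides at ωB97M-V/def2-TZVP//B3LYP-D3(BJ)/def2-SVP in the gas phase came out 5.7 kcal/mol too low.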